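Look at what sits on and next to the reacting atoms in `COc1cccc([C:5]#[N+:1][CH-:8]/[C:4](C)=[N:2]/C)c1>>COc1cccc(-[c:5]2[n:2](C)[c:4](C)[cH:8][n:1]2)c1`. As drawn, from left to right, this step is a ring closure of a C-imidoyl nitrile ylide to an imidazole. What does C5 carry on the left? It bears a phenyl ring with a methoxy group meta to C5, and a triple bond joins it to N1. N1 carries the formal positive charge and is also bonded to C8. What is on C8? It has the formal negative charge, one hydrogen and a bond to C4. C4 bears a methyl group and a double bond to N2, and N2 bears a methyl group of its own. You can now read the open chain of the ylide as C5, N1, C8, C4, N2. Which atoms have to meet? The two ends of that chain, C5 and N2. On the right you find one new bond, C5-N2, and no bond is gone. What is the product? It is a neutral five-membered ring with two nitrogen atoms in it. Where do the multiple bonds stand now? Write the ring with localised double bonds and you can read them off. C5-N1, a triple bond on the left, is a double bond on the right. C4-N2 drops to a single bond. C8-C4 rises to a double bond. N2 now has three single bonds, to C5, to C4 and to its methyl group. Electronic energies in the gas phase are used throughout; reaction energies are differences between the reactant and the product, each at its lowest located minimum; both levels are run on one set of geometries, from B3LYP-D3(BJ)/def2-SVP. This step's reaction energy is -65.7 kcal/mol at M06-2X/def2-TZVP and -67.0 kcal/mol at ωB97M-V/def2-TZVP; the shift is -1.3 kcal/mol. Within the class, over 43 counted steps, the median shift is -1.8 kcal/mol, with eight of ten between -2.5 kcal/mol and -1.3 kcal/mol; this step, one of those counted, lies at the upper end of that span. Given a further step of the class, the class's rule gives its reaction energy at ωB97M-V/def2-TZVP as the one at M06-2X/def2-TZVP less 1.8 kcal/mol; the margin is 0.7 kcal/mol, as far as that span reaches from the median; that margin is on the change of level alone. Worked on this step, -65.7 kcal/mol less 1.8 kcal/mol makes -67.5 kcal/mol; at ωB97M-V/def2-TZVP the calculation gives -67.0 kcal/mol; the difference, 0.5 kcal/mol, is inside the margin.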